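Start with what the forecaster could see, and what not. It saw the structures, the bonds that change, the level and the medium; it saw no number of the calculation. Put yourself in that chair and look at the step: `COC(OC)c1cc(C)[c:7]([N:6]=[N+:9]=[N-:2])[n:3]c1>>COC(OC)c1cc(C)[c:7]2[n:3](c1)[n:2][n:9][n:6]2`

The step drawn here, read from left to right, is an azide-tetrazole ring closure.

What can you read off the drawing? The reactant has a six-membered ring that holds one nitrogen, N3, and right beside that nitrogen stands the carbon C7. C7 bears a chain of three nitrogens: N6 on the carbon, N9 in the middle, N2 at the end. The other ring neighbour of C7 carries a methyl group, and an acetal group sits further round the ring. How many bonds are drawn as new? One: N3-N2. None is drawn as breaking. The product has a five-membered ring of four nitrogens and one carbon, fused to the six-membered ring.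

How high should the climb be? The forecaster reasoned that the cost would lie in bending the azide and pulling N2 within reach of N3. It thought the methyl group would push the chain toward the ring nitrogen and lower the barrier slightly. It expected the acetal group to lower the nucleophilicity of N3 a little. The forecaster concluded that these two effects would roughly cancel, and it expected a barrier typical of an unsubstituted case.

And what of the saddle point? The forecaster pictured the azide as already bent well off linearity there. It expected the forming bond to have the length usual for closures of this type. That length should put the saddle point a bit before the midpoint in bond length. The forecaster also expected substantial electronic reorganization by then, and it concluded that the transition state would be central.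

Now leave that chair and open the calculation. What stands at the top of the path? The optimised saddle point has a single imaginary frequency of 256i cm-1, and along the path the bonds change in one stage.

How long is the new bond at that point? The optimised structure has N3-N2 measuring 2.00 Å at the transition state. The forecast of 2.00 Å for N3-N2 came out exactly right, which counts as a hit. For scale, keep in mind the closed ring, with N3-N2 measuring 1.35 Å at the product end of the path.

Lengths tell you about atoms; now you want the electrons. Before you read on, note that charges are IAO charges and bond orders are Wiberg bond orders in the IAO basis, at B3LYP-D3(BJ)/def2-SVP. At the saddle point you find a bond order of 0.44 for N3-N2 at the transition state, along with a bond order of 1.17 for C7-N6 and a bond order of 2.10 for N9-N2. N3-N2 stands at 36% of its change in bond order. The blind forecast that the transition state would be central does not hold: the saddle point is early.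

What about the two atoms that are bonding? The reactant carries a charge of -0.31 e on N3 at the reactant end of the path beside a charge of -0.14 e on N2. The saddle point carries a charge of -0.18 e on N3 at the transition state beside a charge of -0.07 e on N2.

That leaves the energies, and you need the convention first: here the level is ωB97M-V/def2-TZVP//B3LYP-D3(BJ)/def2-SVP in the gas phase, energies are told in enthalpy and a barrier is measured from the minimum at the reactant end of the path, save where something else is named. What does the whole step amount to? For the closure the calculation yields a reaction energy that comes to -5.2 kcal/mol in enthalpy between the minima at the two ends of the path at ωB97M-V/def2-TZVP//B3LYP-D3(BJ)/def2-SVP in the gas phase.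

And if you surround the molecule with a continuum medium? Take one medium, with its two models. Going from the gas phase to a conductor-like polarizable continuum model of acetonitrile at B3LYP-D3(BJ)/def2-SVP, in electronic energy, moves the barrier, counted from the reactant at its lowest located minimum, by 1.0 kcal/mol: the two values count as about the same. Going from the gas phase to the SMD (solvation model based on density) continuum model of acetonitrile at B3LYP-D3(BJ)/def2-SVP, in electronic energy, lowers the barrier, counted from the reactant at its lowest located minimum, by 1.7 kcal/mol. Then take the other medium in the same way. Going from the gas phase to a conductor-like polarizable continuum model of toluene at B3LYP-D3(BJ)/def2-SVP, in electronic energy, moves the barrier, counted from the reactant at its lowest located minimum, by 0.5 kcal/mol: the two values count as about the same. Going from the gas phase to the SMD (solvation model based on density) continuum model of toluene at B3LYP-D3(BJ)/def2-SVP, in electronic energy, lowers the barrier, counted from the reactant at its lowest located minimum, by 1.1 kcal/mol.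

Back, then, to the question you began with: how high is the climb? Level after level on the same structures (the saddle point and the minima on both sides, from B3LYP-D3(BJ)/def2-SVP), the barrier in enthalpy above the minimum at the reactant end of the path in the gas phase reads 18.7 kcal/mol at B3LYP-D3(BJ)/def2-SVP, 18.7 kcal/mol at B3LYP-D3(BJ)/def2-TZVP, 19.6 kcal/mol at M06-2X/6-31G(d), 18.3 kcal/mol at PBE0-D3(BJ)/def2-TZVP and 18.5 kcal/mol at ωB97M-V/def2-TZVP. The blind forecast of 22.0 kcal/mol for the barrier in enthalpy above the minimum at the reactant end of the path at ωB97M-V/def2-TZVP//B3LYP-D3(BJ)/def2-SVP in the gas phase came out 3.5 kcal/mol too high.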